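A: How high is the barrier for turning these two amides?

B: Both energies and geometries were taken from OrbMol v2, a neural network potential. Start from the drawings, though: `c1c(OC)cc[c:1](c1)[NH:5][C:4]([C:3](c1c[nH]c2c1ccc(Cl)c2)=[O:6])=[O:7]`, compound P, and `[NH:12]([C:8](=[O:11])[C@H]1[C@@H](C1)c1ccccc1)[c:13]1c(cc(c([cH:10]1)OC)OC)C(=O)N`, compound Q.

A: Each shows a rotation about the bond from carbon to nitrogen in an N-aryl amide. In both drawings the moving bond joins a carbonyl carbon to a nitrogen that carries a hydrogen and an aryl ring. Here N5 holds H5 and the ring through C1, with O7 on C4, and N12 holds H12 and the ring through C13, with O11 on C8.

B: The surroundings part ways there. Beside C4 stands a ketone carbon, C3, with its oxygen O6, leading on to a chloroindole, while C8 carries a cyclopropane ring with a phenyl group on it. The ring on N5 is a methoxyphenyl; the ring on N12 has a carboxamide on the carbon beside C13, and methoxy groups farther round.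

A: The molecules differ in more than the groups beside the axis. What does each turn cost?

B: Barriers count from the starting form, as gas-phase electronic energy. The two paths take a climb of 24.9 kcal/mol to the saddle point for compound P and a climb of 17.8 kcal/mol to the saddle point for compound Q. One starting conformer of each molecule was followed.

A: Walk me along compound P.

B: At the outset C1 of compound P stands on the side of O7, and at the finish H5 does. C4-N5 of compound P goes from 1.35 Å at the outset to 1.43 Å at the top and to 1.35 Å at the finish. The distance H5···O6 of compound P goes from 2.1 Å at the outset to 3.6 Å at the top and to 3.9 Å at the finish. The group joined through C1-N5 of compound P turns as well, and the group joined through C4-C3 of compound P turns as well. The step of compound P ends 7.1 kcal/mol above its start.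

A: And compound Q?

B: The side of O11 of compound Q is held by C13 at the outset and by H12 at the finish. At the top the torsion angle O11-C8-N12-H12 of compound Q comes to 73°; it is about 180° at the outset and about 25° at the finish. The dihedral angle O11-C8-N12-C13 of compound Q is about 0° at the outset, -72° at the top and about -175° at the finish. At the top both groups on N12 of compound Q lean toward O11, one on each face of the carbonyl plane. At the top C8-N12 of compound Q comes to 1.43 Å; it is 1.36 Å at the outset and 1.38 Å at the finish. At the top C8-O11 of compound Q comes to 1.20 Å; it is 1.22 Å at the outset and 1.22 Å at the finish. The angle sum at N12 of compound Q goes from 360° at the outset to about 350° at the top and to 358° at the finish. At the top the departure from flat about C13-N12 of compound Q comes to about 25°; it is about 10° at the outset and about 35° at the finish. A turn about C13-N12 of compound Q comes with the motion. Counted from the start, the final form of compound Q is 7.7 kcal/mol higher. Its final form then faces a barrier of 10.1 kcal/mol for the way back of compound Q.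

A: What stands behind these figures?

B: OrbMol v2 was trained to match ωB97M-V/def2-TZVPD.

A: How many routes were traced?

B: Each molecule has a single located saddle point here, and others may exist.

A: And the two barriers side by side?

B: Compound Q passes over a barrier 7.1 kcal/mol lower than that of compound P.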